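Which groups sit on or next to the reacting atoms of `O=C1CC[N+:8](=[CH2:4])[N-:9]1.C[Si](C)(C)[C:7]#[CH:3]>>C[Si](C)(C)[C:7]1=[CH:3][N:9]2C(=O)CC[N:8]2[CH2:4]1`? In the left-hand molecule, C4 is a methylene end, doubly bonded to N8, and N8 carries a positive formal charge. N9 carries a negative formal charge and is bonded to N8 and to the carbon of a carbonyl group. In the alkyne, C7 bears a trimethylsilyl group and C3 bears one hydrogen.

The step drawn here, read from left to right, is a 1,3-dipolar cycloaddition of an azomethine imine to an alkyne.

What are the molecules on each side? The left-hand molecule with the carbonyl group is a ring of five members: N8, N9, the carbonyl carbon and two methylene carbons. Its partner is an open-chain terminal alkyne. The right-hand side is one neutral molecule with two rings of five members that share N8 and N9.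

Which bonds are new on the product side? C4-C7 forms at the silicon-bearing carbon, and N9-C3 forms at the carbon with the hydrogen. The new ring runs through C7, C3, N9, N8 and C4.

What is gone? C4-N8 drops to a single bond, and C7-C3 is triple on the left and double on the right. The formal charges on N8 and N9 are gone as well.

By reaction energy is meant the difference between the separate, relaxed molecules of the two sides; the energies are electronic, in the gas phase; both levels are run on one set of geometries, from B3LYP-D3(BJ)/def2-SVP.

At B3LYP-D3(BJ)/def2-SVP this step's reaction energy is -56.1 kcal/mol; at ωB97M-V/def2-TZVP it is -53.1 kcal/mol: a shift of +3.0 kcal/mol.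

Within the class, over 137 counted steps, the shift has its median at +1.7 kcal/mol; +0.7 kcal/mol to +2.8 kcal/mol holds eight of ten; this step is among those counted and lies over that span.

On a further step of the class, add 1.7 kcal/mol to the value at B3LYP-D3(BJ)/def2-SVP, and the result estimates its reaction energy at ωB97M-V/def2-TZVP; the margin is 1.1 kcal/mol, as far as that span reaches from the median; what the margin covers is the shift's spread among the counted steps, not the error of either level.

Applied to this step, the rule turns -56.1 kcal/mol into -54.4 kcal/mol (plus 1.7 kcal/mol); the value computed at ωB97M-V/def2-TZVP is -53.1 kcal/mol, a gap of 1.3 kcal/mol, outside the margin.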